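In `COC(OC)[C:2]([N-:6][N+:7]#[C:4]C)=[O:5]>>COC(OC)[c:2]1[n:6][n:7][c:4](C)[o:5]1` the one bond to make is C4-O5; nothing breaks outright, and three existing bonds change order: C4-N7, N6-C2 and C2-O5. The step drawn here, read from left to right, is a ring closure of an N-acyl nitrile imine to a 1,3,4-oxadiazole.

Reactant first. It is one open-chain molecule, neutral overall, with two formal charges drawn side by side: minus on N6, plus on N7. Reading along the backbone: O5 is double-bonded to C2, C2 is singly bonded to N6, N6 is singly bonded to N7, and N7 is triple-bonded to C4. So the backbone has five atoms, with O5 at one end and C4 at the other. Off the backbone, C4 carries a methyl group. C2 carries a dimethoxymethyl group: a carbon with one hydrogen and two methoxy groups on it. No bond of either group changes as drawn. There is no second molecule and nothing leaves, so the product is an isomer of the reactant.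

The two ends of the backbone join. C4-O5 forms and closes a five-membered ring, with the nitrogen-nitrogen bond drawn single inside it. C4-N7 drops from triple to double, N6-C2 rises to a double bond, and C2-O5 drops to a single bond. Both formal charges are gone in the product `COC(OC)[c:2]1[n:6][n:7][c:4](C)[o:5]1`, and O5, once a carbonyl oxygen at the end of the chain, now bears two ring carbons, C2 and C4.

Both barriers are electronic energies in the gas phase, counted from the reactant at its lowest located minimum, on geometries from B3LYP-D3(BJ)/def2-SVP. Between M06-2X/def2-TZVP and ωB97M-V/def2-TZVP this step's barrier moves by -3.1 kcal/mol: from 7.5 kcal/mol to 4.4 kcal/mol. Over 97 steps of the class, computed alike, that change has a median of -3.2 kcal/mol; its middle eight tenths run from -3.4 kcal/mol to -3.1 kcal/mol: this step lies at the upper edge of that span. In eight of ten or more of these steps the class's median, added to the barrier at M06-2X/def2-TZVP, gave the barrier at ωB97M-V/def2-TZVP to within 0.2 kcal/mol: on a next step of the class computed alike allow for that much. For this step too the sum came within the allowance: 4.3 kcal/mol, 0.1 kcal/mol from its barrier at ωB97M-V/def2-TZVP; without the median added the miss is 3.1 kcal/mol; this step is itself among the 97 steps counted.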